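Let us put the two molecules side by side and read what is drawn. The ylide partner is `C[CH-:9][NH+:2]=[CH2:3]`. Its carbon C9 carries a methyl group and a formal negative charge, N2 carries one hydrogen and the formal positive charge, and C3 is a plain methylene end, drawn with a double bond to N2. The other partner is the three-membered ring `N[C@H:5]1O[CH2:6]1`. In it C5 bears an amino group and is bonded to the ring oxygen, and C6 is a methylene carbon bonded to that same oxygen. The product we want is `C[CH:9]1[NH:2][CH2:3][CH2:6]O[CH:5]1N`, a six-membered ring that holds one nitrogen and one oxygen.

Now we compare the drawings bond by bond. C5-C9 forms, which joins the methyl-bearing carbon to the amino-bearing carbon. C6-C3 forms, which joins the two methylene carbons. C5-C6 breaks, and this is the carbon-carbon bond of the small ring. Both of that ring's bonds to oxygen stay as drawn, so the oxygen ends up as a bridge between C5 and C6 in the product. The reacting atoms C9, N2, C3, C6 and C5 form a ring of five at the transition state.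

What do we want to know? How high does the energy go on the way? Where on the path does the transition state lie? Do the three bond changes come in one stage or in several? And at the transition state, how does the breaking of C5-C6 stand against the making of C6-C3?

Two conventions go on the board. For the energies, unless something else is named, an energy here is an electronic energy at B3LYP-D3(BJ)/def2-SVP in the gas phase, and a barrier is counted from the complex of the two partners. For the bonds, bond orders are Wiberg bond orders in the IAO basis and charges are IAO charges.

We start at the reactant end and look at the two carbon-carbon gaps between the partners and at the bond inside the small ring: at 3% of the stretch of the path in which the bonds change the electronic energy at B3LYP-D3(BJ)/def2-SVP in the gas phase is 26.6 kcal/mol above the complex of the two partners, with C5-C9 at 2.63 Å (bond order 0.05), C6-C3 at 2.44 Å (0.08), C5-C6 at 1.54 Å (0.94).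

Next we ask about the top of the path. According to the calculation, the transition state comes at 30% of the stretch of the path in which the bonds change. Judged by how far the bond changes have come, the transition state is early. The climb comes out as a 43.8 kcal/mol barrier in electronic energy above the complex of the two partners at B3LYP-D3(BJ)/def2-SVP in the gas phase. On the same geometries the second method yields a 45.9 kcal/mol barrier in electronic energy above the complex of the two partners at ωB97M-V/def2-TZVP//B3LYP-D3(BJ)/def2-SVP in the gas phase.

On the question of stages, along the path the bonds change in one stage. For the two bonds that meet at C6, C5-C6 and C6-C3 are about equally far along at the transition state.

What remains is the product end. There we look at the same three distances again, and we ask how each of the two new bonds stands and what is left between C5 and C6: at 97% of the stretch of the path in which the bonds change the electronic energy at B3LYP-D3(BJ)/def2-SVP in the gas phase is 30.8 kcal/mol below the complex of the two partners, with C5-C9 at 1.97 Å (bond order 0.82), C6-C3 at 1.58 Å (0.98), C5-C6 at 2.30 Å (0.01).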